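`C[N:8]1[C:7](O)=[N+:3]=[C-:1][NH:9]1`

Let us start with the ring in which the bonds change: at the saddle point the reacting atoms N8, C7, N3, C1 and N9 form a ring of five. The whole step, with its labels, is `C[N:8]1[C:7](O)=[N+:3]=[C-:1][NH:9]1>>C/[N:8]=[C:7](\O)[N:3]=[C:1]=[NH:9]`. We read the reactant `C[N:8]1[NH:9][C-:1]=[N+:3]=[C:7]1O` off the board. N8 carries the methyl group and is bonded to both C7 and N9. C7 carries the hydroxy group. N3 is drawn with a positive formal charge, C1 with a negative one, and N9 holds a hydrogen.

Now the product, `C/[N:8]=[C:7](\O)[N:3]=[C:1]=[NH:9]`. It is an open chain, so one bond of the cycle has gone: N8-N9 breaks. C7-N8 rises to a double bond, N9-C1 rises to a double bond, and C7-N3 drops to a single bond. Both formal charges have disappeared from the drawing.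

The saddle point and the minima on both sides of it were optimised at B3LYP-D3(BJ)/def2-SVP; the other two levels are single points on those geometries. We have questions for the board. How high is the climb to the opening of the N8-N9 bond? How much does that number move when we change the level?

Here is our convention: what follows is electronic energy at B3LYP-D3(BJ)/def2-SVP in the gas phase wherever nothing else is named, with each barrier counted from the minimum at the reactant end of the path.

We begin with the shifts. To start, in electronic energy in the gas phase, the change from B3LYP-D3(BJ)/def2-SVP to M06-2X/def2-TZVP//B3LYP-D3(BJ)/def2-SVP raises the barrier, counted from the minimum at the reactant end of the path, by 6.4 kcal/mol. Then, in electronic energy in the gas phase, the change from B3LYP-D3(BJ)/def2-SVP to ωB97M-V/def2-TZVP//B3LYP-D3(BJ)/def2-SVP raises the barrier, counted from the minimum at the reactant end of the path, by 5.4 kcal/mol.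

Now the barriers themselves, in the same order of levels: on the geometries optimised at B3LYP-D3(BJ)/def2-SVP, the saddle point's and those of the minima on both sides, the barrier in electronic energy above the minimum at the reactant end of the path in the gas phase comes to 11.8 kcal/mol at B3LYP-D3(BJ)/def2-SVP, 18.2 kcal/mol at M06-2X/def2-TZVP and 17.2 kcal/mol at ωB97M-V/def2-TZVP.

What does the ring opening return at the other end of the path? For the reaction energy we find a reaction energy of -36.3 kcal/mol in electronic energy between the minima at the two ends of the path at B3LYP-D3(BJ)/def2-SVP in the gas phase. Next to it we write a reaction energy of -35.4 kcal/mol in electronic energy between the minima at the two ends of the path at M06-2X/def2-TZVP//B3LYP-D3(BJ)/def2-SVP in the gas phase. The third entry on the board is a reaction energy of -33.2 kcal/mol in electronic energy between the minima at the two ends of the path at ωB97M-V/def2-TZVP//B3LYP-D3(BJ)/def2-SVP in the gas phase.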